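`CO[C:1]([O:6][CH2:3][C:5](c1cccc(F)c1)=[CH2:8])=[S:4]>>CO[C:1](=[O:6])[S:4][CH2:8][C:5](c1cccc(F)c1)=[CH2:3]`

`CO[C:1]([O:6][CH2:3][C:5](c1ccccc1F)=[CH2:8])=[S:4]>>CO[C:1](=[O:6])[S:4][CH2:8][C:5](c1ccccc1F)=[CH2:3]`

The two reactions shown share their class: either one, taken from left to right as drawn, is a [3,3] rearrangement of an O-allylic thiono compound to the S-allylic thiolo compound, drawn as one step.

The two reactions differ in the ring position of one fluorine atom. In the 3-fluorophenyl member, one ring carbon stands between the fluorine-bearing carbon and the ring carbon bonded to C5; in the 2-fluorophenyl member, the fluorine-bearing carbon is directly adjacent to that ring carbon.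

The left-hand side of each reaction is the thiono compound. There C1 carries a methoxy group, a double bond to S4 and a single bond to O6. O6 is joined to the methylene carbon C3, C3 is bonded to C5, and C5 has a double bond to the terminal methylene carbon C8. The right-hand side is the thiolo compound. In both reactions it has a new bond, S4-C8, and O6-C3 is lost. S4-C1 drops to a single bond and C1-O6 rises to a double bond. C5-C8 drops to a single bond and C3-C5 rises to a double bond.

On each side of either reaction the fluorophenyl ring is bonded to C5, an atom whose bonds change. The fluorine is further off, on the ring, and no bond of the ring atoms is among those that change.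

A reaction energy is, for both members, the difference between the reactant and the product, each at its lowest located minimum, left-hand side subtracted from right-hand side; lower means further towards the negative; at 1.0 kcal/mol or less apart, two reaction energies are too close to call; neither the kind of energy nor the medium changes: each number is an electronic reaction energy in the gas phase; the four numbers rest on the structures optimised at B3LYP-D3(BJ)/def2-SVP.

At B3LYP/def2-SVP the reaction energy of the 3-fluorophenyl member is -14.5 kcal/mol and that of the 2-fluorophenyl member -12.5 kcal/mol, so that the 3-fluorophenyl member lies 2.0 kcal/mol lower.

At B3LYP-D3(BJ)/def2-SVP, -15.1 kcal/mol is computed as the reaction energy of the 3-fluorophenyl member, -14.8 kcal/mol as that of the 2-fluorophenyl member, 0.3 kcal/mol from each other: no lower member is named.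

Subtracting the 3-fluorophenyl member's reaction energy from the 2-fluorophenyl member's gives the energy of a formal exchange: the 2-fluorophenyl member's reaction forwards, the 3-fluorophenyl member's backwards.

As the level changes, the 3-fluorophenyl member's reaction energy shifts by -0.6 kcal/mol, the 2-fluorophenyl member's by -2.3 kcal/mol; the difference reads +2.0 kcal/mol at B3LYP/def2-SVP and +0.3 kcal/mol at B3LYP-D3(BJ)/def2-SVP and so changes by 1.7 kcal/mol.

For 143 pairs from 121 reactions of the class, by size, reaction energies shift by 1.0 kcal/mol in the median and differences change by 1.1 kcal/mol; eight in ten differences change by no more than 2.0 kcal/mol; a lower member is named at B3LYP/def2-SVP in 73 pairs; at B3LYP-D3(BJ)/def2-SVP that member stays lower in 40, gives way in 3, and the call is too close in 30; this pair was itself counted.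

Looking ahead to the next pair of this class, take the difference as it stands at B3LYP/def2-SVP and use that value at B3LYP-D3(BJ)/def2-SVP: eight pairs out of ten stay within 2.0 kcal/mol; the ranking is kept in 40 of 73 ranked pairs; in this class one reaction energy alone shifts no more than a difference changes: 1.0 kcal/mol against 1.1 kcal/mol in the median; the counts compare one setting with the other and give no verdict on either level.

For this pair the rule is off by 1.7 kcal/mol, a miss within the 2.0 kcal/mol that covers eight pairs in ten; the 3-fluorophenyl member lies lower at B3LYP/def2-SVP, while at B3LYP-D3(BJ)/def2-SVP no lower member can be named.

How often such an estimate holds was counted on some computed cases of the class; for further cases it may hold less often.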